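Notes to self on this one. Two paths, one starting pair: `CC(=O)/[CH:6]=[N+:3](/C)[O-:2]` and `COC(OC)[C:8]#[CH:7]`. In the molecule with the nitrogen, N3 carries a formal plus charge and O2 a formal minus charge; N3 is double-bonded to C6, and C6 holds the acetyl group. In the other molecule, C7 and C8 are joined by a triple bond, C7 holds a hydrogen and C8 holds the dimethoxymethyl group.

Both paths join C6 and O2 to the two ends of that triple bond, and both close a ring of five atoms. What differs is which end goes to which atom. On the substituted carbon at oxygen path, `CC(=O)/[CH:6]=[N+:3](/C)[O-:2].COC(OC)[C:8]#[CH:7]>>COC(OC)[C:8]1=[CH:7][C@@H:6](C(C)=O)[N:3](C)[O:2]1`, two bonds form: C6-C7 and O2-C8. The dimethoxymethyl group ends up on the ring carbon bonded to O2. On the substituted carbon at carbon path, `CC(=O)/[CH:6]=[N+:3](/C)[O-:2].COC(OC)[C:8]#[CH:7]>>COC(OC)[C:8]1=[CH:7][O:2][N:3](C)[C@@H:6]1C(C)=O`, two bonds form as well, C6-C8 and O2-C7, and that group ends up on the ring carbon bonded to C6. In each product C6-N3 drops to a single bond, and C7-C8 is drawn as a double bond.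

Open points for later me. What do the two transition states look like? How high is each barrier? Do the two barriers separate the paths? And what sets the two saddle points apart?

Both transition states have the reacting atoms in a ring of five atoms, and both are s-trans: the carbonyl group on C6 has its oxygen on the side of its bond to C6 away from the double bond C6-N3. Take the orientation with C8 on O2: the optimised structure has C6-C7 at 2.17 Å and O2-C8 at 2.08 Å at the transition state of the substituted carbon at oxygen path. Now the orientation with C8 on C6: here the calculation finds C6-C8 at 2.19 Å and O2-C7 at 2.05 Å at the transition state of the substituted carbon at carbon path.

A convention for these notes: bond orders are Wiberg bond orders in the IAO basis and charges are IAO charges, at B3LYP-D3(BJ)/def2-SVP. With C8 on C6, which of the two new bonds has come further? O2-C7 and C6-C8 are about equally far along at the transition state of the substituted carbon at carbon path. And where does each transition state sit between the starting pair and the product? The transition state is early in both paths.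

Now the heights. The setting, unless another is named: electronic energy, ωB97M-V/def2-TZVP//B3LYP-D3(BJ)/def2-SVP, the gas phase, with a barrier measured from the separated molecules. Each path has its barrier, and in the calculation the barrier in electronic energy above the separated molecules at ωB97M-V/def2-TZVP//B3LYP-D3(BJ)/def2-SVP in the gas phase on the substituted carbon at carbon path, 8.7 kcal/mol, and that on the substituted carbon at oxygen path, 9.7 kcal/mol, are about the same. Put as a gap, the barrier in electronic energy above the separated molecules at ωB97M-V/def2-TZVP//B3LYP-D3(BJ)/def2-SVP in the gas phase of the substituted carbon at oxygen path and that of the substituted carbon at carbon path lie 1.0 kcal/mol apart, which counts as about the same. Where does that leave the fork? The substituted carbon at carbon path and the substituted carbon at oxygen path lie too close to name a winner.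

Now the other end of each path, the two product rings. The reaction energy in electronic energy between the separate, relaxed molecules of the two sides at ωB97M-V/def2-TZVP//B3LYP-D3(BJ)/def2-SVP in the gas phase on the substituted carbon at oxygen path, -51.4 kcal/mol, is higher than that on the substituted carbon at carbon path, -52.5 kcal/mol.

Charges next, beginning with the molecule that holds O2 and C6. The two paths are about the same in the charge on C6 and the charge on O2, all at the transition state. Turn to the two ends of the triple bond. With C7 meeting C6 and C8 meeting O2, the computed structure carries a charge of -0.24 e on C7 at the transition state of the substituted carbon at oxygen path beside a charge of 0.01 e on C8. The two ends swap partners on the other path, with C8 meeting C6 and C7 meeting O2, and there the calculation has a charge of -0.10 e on C8 at the transition state of the substituted carbon at carbon path beside a charge of -0.15 e on C7.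

Last item: the same two barriers once more, from the level used for the geometries. The barrier in electronic energy above the separated molecules at B3LYP-D3(BJ)/def2-SVP in the gas phase on the substituted carbon at carbon path, 4.1 kcal/mol, is lower than that on the substituted carbon at oxygen path, 6.0 kcal/mol.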